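`C[N:4]=[N+:1]=[N-:5].C[C:7](C)=[CH2:6]>>C[N:4]1[N:1]=[N:5][C:7](C)(C)[CH2:6]1`

`Clc1cccc([N:4]=[N+:1]=[N-:5])c1.C[C:7](C)=[CH2:6]>>C[C:7]1(C)[N:5]=[N:1][N:4](c2cccc(Cl)c2)[CH2:6]1`

Each of the two reactions drawn here, read from left to right, is a 1,3-dipolar cycloaddition of an azide to an alkene.

One group separates the two cases: the substituent on N4, a methyl group in the methyl member and a 3-chlorophenyl ring in the 3-chlorophenyl member. The azide of the methyl member is methyl azide. The azide of the 3-chlorophenyl member is 3-chlorophenyl azide, its ring carrying chlorine meta to the carbon bonded to N4. In each azide the three nitrogen atoms form an open chain, N4, N1, N5, drawn with a double bond on either side of N1, a formal positive charge on N1 and a formal negative charge on the terminal N5. The alkene partner is identical in both members: a methylene end, C6, doubly bonded to C7, which carries two methyl groups. Two bonds form in each reaction, N4-C6 and N5-C7, and no bond breaks. As drawn, N4-N1 drops to a single bond, and C6-C7 drops to a single bond. The varied group sits directly on a reacting atom: N4 takes the new bond to C6. Each product is a triazoline, a five-membered ring of N4, N1, N5, C7 and C6 with a double bond between N1 and N5; in that ring N4 bears the varied group and C7 bears the two methyl groups.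

Either member's barrier starts from the separated molecules; one set of geometries, from B3LYP-D3(BJ)/def2-SVP, serves both levels; which barrier is the lower is said only for gaps over 1.0 kcal/mol; the numbers compared are electronic energies in the gas phase.

The barriers at B3LYP-D3(BJ)/def2-SVP are 15.7 kcal/mol for the methyl member and 14.8 kcal/mol for the 3-chlorophenyl member: the two lie 0.9 kcal/mol apart, too close to call.

At B3LYP-D3(BJ)/def2-TZVP the barrier is 19.7 kcal/mol for the methyl member and 18.5 kcal/mol for the 3-chlorophenyl member, a gap of 1.2 kcal/mol with the 3-chlorophenyl member as the lower.

With the change of level the methyl member's barrier moves by +4.0 kcal/mol and the 3-chlorophenyl member's by +3.7 kcal/mol; taken as the 3-chlorophenyl member's barrier less the methyl member's, the gap is -0.9 kcal/mol at B3LYP-D3(BJ)/def2-SVP and -1.2 kcal/mol at B3LYP-D3(BJ)/def2-TZVP, a move of 0.3 kcal/mol.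

Among 648 counted pairs that 640 reactions of the class form, by size, the median move is 4.1 kcal/mol for a barrier and 0.5 kcal/mol for a gap, and eight gaps of ten move by 1.0 kcal/mol or less; among the 382 pairs with a called gap at B3LYP-D3(BJ)/def2-SVP the order is the same at B3LYP-D3(BJ)/def2-TZVP for 316, the other way round for none and too close to call for 66; this pair is among those counted.

When a further pair of the class is taken up, the gap at B3LYP-D3(BJ)/def2-SVP stands for the gap at B3LYP-D3(BJ)/def2-TZVP, give or take 1.0 kcal/mol in eight cases of ten; against a gap's 0.5 kcal/mol, a barrier's own median move is 4.1 kcal/mol: twice as much or more; the 1.0 kcal/mol comes from the spread of the gaps' moves and says nothing of the error of either level.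

This pair's gap moves by 0.3 kcal/mol, within the allowance of 1.0 kcal/mol; and an order that cannot be called at B3LYP-D3(BJ)/def2-SVP is called at B3LYP-D3(BJ)/def2-TZVP: the lower barrier is the 3-chlorophenyl member's.

How often such an estimate holds was counted on some computed cases of the class; for further cases it may hold less often.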